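Student: How high is the barrier of this step, and what margin do I keep on a further step like it?

Tutor: The ring in which the bonds change has four atoms at the saddle point, and it belongs to this reaction: `C/[CH:8]=[C:9](/C)N.N[CH:7]=O>>C[C@@H:8]([C:7](N)=O)[C@H:9](C)N`. In this step a carbon-carbon bond forms, a carbon-hydrogen bond forms, a carbon-hydrogen bond breaks and a carbon-carbon double bond becomes a single bond; the steps of its class, steps that start from two molecules, taken from a public data set and computed anew, all share this pattern of bonds between the same elements. The class takes in which changing bonds share an atom and leaves out all else in a structure; in size the members go up to 10 non-hydrogen atoms.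

One molecule is an enamine, `C/[CH:8]=[C:9](/C)N`. Its double bond joins C8 and C9; C8 bears a hydrogen and a methyl group, and C9 bears a methyl group and an amino group. The other molecule is formamide, `N[CH:7]=O`, whose carbon C7 bears H7, the carbonyl oxygen and an amino group. The four atoms of the ring at the saddle point are C7, C8, C9 and H7. C7-H7 breaks, and H7 is taken up by C9, where C9-H7 forms. C8-C7 forms between the carbon of formamide and the carbon of the enamine that bears the hydrogen. C9-C8 drops to a single bond. The product, `C[C@H:9](N)[C@@H:8](C)[C:7](N)=O`, is an amide in which C8 now bears the amide group, a methyl group and a hydrogen, and C9 bears the former H7, a methyl group and the amino group.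

In this class two molecules meet at the saddle point; level, geometries and harmonic frequencies: B3LYP-D3(BJ)/def2-SVP; ideal gases, 298.15 K, 1 atm each; barriers count from the separated molecules. To the electronic barrier are added the changes in zero-point energy and thermal enthalpy and the entropy term, which is minus the temperature times the change in entropy. In free energy the barrier of this step reads 62.0 kcal/mol, in electronic energy 47.8 kcal/mol: they differ by the correction, +14.2 kcal/mol. +14.8 kcal/mol is the entropy term by itself: where two molecules moved and turned freely, one unit does so at the saddle point, and the rest has become vibration. The class is counted over 72 steps: their median correction is +12.5 kcal/mol, and four in five of them fall between +10.0 kcal/mol and +14.5 kcal/mol; the step told here lies inside that range. With only the electronic barrier of a further step in hand: add 12.5 kcal/mol, keep 2.5 kcal/mol as margin; at least four of five counted steps lay inside. 47.8 kcal/mol plus 12.5 kcal/mol makes 60.3 kcal/mol; computed: 62.0 kcal/mol; the gap, 1.7 kcal/mol, lies inside the margin.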